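The ethyl member: `CC[C:1]1=[CH:7][S:9][C:5](C)(C)[CH:8]=[CH:4]1>>CC/[C:1]([CH:7]=[S:9])=[CH:4]/[CH:8]=[C:5](C)C`. The 4-chlorophenyl member: `C[C:5]1(C)[CH:8]=[CH:4][C:1](c2ccc(Cl)cc2)=[CH:7][S:9]1>>C[C:5](C)=[CH:8]/[CH:4]=[C:1](/c1ccc(Cl)cc1)[CH:7]=[S:9]`.

The two reactions shown share their class: either one, taken from left to right as drawn, is a six-electron ring opening of a 2H-thiopyran, in which the bond from sulfur to the saturated ring carbon breaks, to an open-chain thiocarbonyl compound with a cis middle double bond.

Same core in both members. The left-hand side is a six-membered ring of one sulfur and five carbons. Going round it: S9, C5, C8, C4, C1, C7, and back to S9. C5 is the saturated ring carbon and carries two methyl groups; the ring double bonds are C8-C4 and C1-C7. The right-hand side has no ring: it is an open chain, S9, C7, C1, C4, C8, C5, with the thiocarbonyl sulfur at one end and the two methyl groups on C5 at the other.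

Changes between the two sides, identical for both members. S9-C5 breaks, and no pair of atoms gets a bond where the left-hand side has none. S9-C7, C5-C8 and C4-C1 each rise to a double bond. C8-C4 and C1-C7 each drop to a single bond.

The one group that differs is the one on C1: in the ethyl member an ethyl group, attached through its methylene carbon; in the 4-chlorophenyl member a benzene ring, attached through the ring carbon para to the chlorine. C1 has two bonds that change, C4-C1 and C1-C7, and C7 stands between C1 and S9. On the left-hand side the group sits on that ring atom, and on the right-hand side on the same atom as a chain carbon, next to the thiocarbonyl carbon C7.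

Either member's reaction energy is a difference between the reactant and the product, each at its lowest located minimum: right-hand side less left-hand side; reaction energies are ranked with their signs, the more negative being the lower, and not ranked at 1.0 kcal/mol or less apart; the structures of reactants and products were optimised once, at B3LYP-D3(BJ)/def2-SVP, and both levels use them; only the level changes; the reaction energies stay electronic and in the gas phase.

At B3LYP-D3(BJ)/def2-SVP the ethyl member shows a reaction energy of 10.5 kcal/mol, the 4-chlorophenyl member one of 13.3 kcal/mol, so that the ethyl member lies 2.8 kcal/mol lower.

For the reaction energy at B3LYP-D3(BJ)/def2-TZVP the calculation returns 10.3 kcal/mol for the ethyl member and 12.7 kcal/mol for the 4-chlorophenyl member: the ethyl member is lower in reaction energy by 2.4 kcal/mol.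

On paper, the 4-chlorophenyl member's reaction forwards and the ethyl member's backwards add up to an exchange, whose energy is the 4-chlorophenyl member's reaction energy less the ethyl member's.

Between B3LYP-D3(BJ)/def2-SVP and B3LYP-D3(BJ)/def2-TZVP the shifts in reaction energy are -0.2 kcal/mol for the ethyl member, -0.6 kcal/mol for the 4-chlorophenyl member; that takes the difference from +2.8 kcal/mol to +2.4 kcal/mol: a change of 0.4 kcal/mol.

In this class, where 263 pairs of 242 reactions are counted, by size, reaction energies shift by 0.6 kcal/mol in the median and differences change by 0.4 kcal/mol; eight in ten differences change by no more than 0.7 kcal/mol; of 222 pairs with a lower member at B3LYP-D3(BJ)/def2-SVP, that member is still the lower at B3LYP-D3(BJ)/def2-TZVP in 216, the other one in none, and the call is too close in 6; this pair is one of the pairs counted for the class.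

If a further pair from the class is to be judged, carry the difference at B3LYP-D3(BJ)/def2-SVP over unchanged; eight times out of ten the difference at B3LYP-D3(BJ)/def2-TZVP lies within 0.7 kcal/mol of that; in 216 of the 222 ranked pairs the lower member stays the same; a difference changes by 0.4 kcal/mol in the median, a reaction energy on its own shifts by 0.6 kcal/mol: more, though not twice as much; the 0.7 kcal/mol reflects how the differences scatter, not how accurate either level is.

Carried over unchanged, this pair's difference would be off by 0.4 kcal/mol, within the 0.7 kcal/mol allowed; and the ethyl member keeps the lower reaction energy from B3LYP-D3(BJ)/def2-SVP to B3LYP-D3(BJ)/def2-TZVP.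

How often such an estimate holds was counted on some computed cases of the class; for further cases it may hold less often.

The reaction energies are better taken from ωB97M-V/def2-TZVP, which on the same geometries gives +17.5 kcal/mol for the ethyl member and +19.5 kcal/mol for the 4-chlorophenyl member.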